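`O=C[C:7]1=[CH:3][CH2:6][O:1][S@:5](=O)[CH2:9]1`

Let's begin with the ring of the reactant, and I want you to walk round it with me. It has six atoms. You start at C7, which carries the formyl group and a double bond to C3. From C3 you step to the methylene carbon C6, from C6 to the ring oxygen O1, from O1 to the sulfur S5, from S5 to the methylene carbon C9, and from C9 back to C7. S5 also carries a second oxygen, drawn doubly bonded, and that oxygen stays outside the ring.

Here is the step as drawn, with those labels on the atoms: `O=C[C:7]1=[CH:3][CH2:6][O:1][S@:5](=O)[CH2:9]1>>O=C[C:7]([CH:3]=[CH2:6])=[CH2:9].O=[S:5]=[O:1]`. The step drawn here, read from left to right, is a retro-hetero-Diels-Alder loss of sulfur dioxide from a sultine to a diene.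

Now read the two sides against each other. On the right the ring is gone, and two molecules stand in its place. The sulfur S5 keeps O1 and its other oxygen and leaves as sulfur dioxide. The carbons C9, C7, C3 and C6 remain joined as a chain, and the formyl group stays on C7. Two bonds break: C9-S5 and C6-O1. Other bonds change as well in the drawing. C7-C3 drops to a single bond. C9-C7 rises to a double bond. C3-C6 rises to a double bond. O1-S5 rises to a double bond.

You need two conventions for what comes next. Unless something else is named, an energy here is an electronic energy at B3LYP-D3(BJ)/def2-SVP in the gas phase, and a barrier is counted from the minimum at the reactant end of the path. The transition state computed for this step is the exo one; the endo one lies lower in energy. Bond orders are Wiberg bond orders in the IAO basis.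

Now follow the path from the reactant end, and keep your eye on the two breaking bonds, C9-S5 and C6-O1. At 25% of the stretch of the path in which the bonds change the electronic energy at B3LYP-D3(BJ)/def2-SVP in the gas phase is 14.4 kcal/mol above the minimum at the reactant end of the path, with C9-S5 at 2.15 Å (bond order 0.65), C6-O1 at 1.62 Å (0.79).

Where does the transition state lie? The transition state lies at 48% of the stretch of the path in which the bonds change.

How high is the barrier? In the calculation the step has a barrier in electronic energy above the minimum at the reactant end of the path at B3LYP-D3(BJ)/def2-SVP in the gas phase that comes to 25.2 kcal/mol. Beside it the calculation places a barrier in electronic energy above the minimum at the reactant end of the path at ωB97M-V/def2-TZVP//B3LYP-D3(BJ)/def2-SVP in the gas phase that comes to 30.4 kcal/mol.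

And how far have the two breaking bonds come at the transition state? The two breaking bonds have made 58% of their change in bond order at the transition state, on average: by that measure (under 40% early, over 60% late) it is central; where it lies on the way, in per cent of the stretch, is another measure.

Across the whole step, the path runs in one stage.

Now cross to the other side of the top, and look once more at the atoms C9 and S5, and at C6 and O1. At 100% of the stretch of the path in which the bonds change the electronic energy at B3LYP-D3(BJ)/def2-SVP in the gas phase is 16.1 kcal/mol above the minimum at the reactant end of the path, with C9-S5 at 2.81 Å (bond order 0.08), C6-O1 at 2.72 Å (0.04). For the step as a whole the calculation finds a reaction energy in electronic energy between the minima at the two ends of the path at B3LYP-D3(BJ)/def2-SVP in the gas phase that comes to 14.3 kcal/mol.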